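`C[C:6]1=[CH:1]C[CH:2]=[CH:8]1.FC(F)(F)[CH:7]=[O:4]>>C[C:6]1=[CH:8][C@H:2]2C[C@@H:1]1[O:4][C@@H:7]2C(F)(F)F`

`Cl[C:6]1=[CH:1]C[CH:2]=[CH:8]1.FC(F)(F)[CH:7]=[O:4]>>FC(F)(F)[C@H:7]1[C@H:2]2C[C@H:1]([C:6](Cl)=[CH:8]2)[O:4]1`

The two reactions drawn here belong to one class: read from left to right, each is a hetero-Diels-Alder reaction of a diene with a heterodienophile.

The one change between the two structures is the group on C6: the methyl member carries a methyl group there, the chloro member a chlorine atom. Each diene is a five-membered ring with one double bond between C6 and C1 and another between C2 and C8; C6 is joined to C8, and a methylene carbon links C1 and C2. The partner in both members is trifluoroacetaldehyde, with its carbon-oxygen double bond between C7 and O4 and a trifluoromethyl group on C7. In both members two bonds form: C2-C7 and C1-O4. No bond breaks. C7-O4 drops to a single bond, C6-C1 drops to a single bond, C2-C8 drops to a single bond, and C8-C6 rises to a double bond. C6 takes no new partner itself; it stands next to C1, one of the atoms that receives a new bond. Each product is bicyclic: a six-membered ring of C1, C6, C8, C2, C7 and O4, bridged between C1 and C2 by the methylene carbon. The varied group stays on C6, at one end of the new double bond, and the trifluoromethyl group stays on C7.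

The level and the medium stay the same throughout: B3LYP-D3(BJ)/def2-SVP, in the gas phase; the zero of both barriers is the separated molecules; a gap is called only where it is larger than 1.0 kcal/mol; each structure is optimised at B3LYP-D3(BJ)/def2-SVP, and the harmonic frequencies are computed on it at the same level; the free energies are for 298.15 K, each molecule taken as an ideal gas at 1 atm; the free energy, unlike the electronic energy, counts that two separate molecules give up free motion to reach one saddle point.

In electronic energy, the methyl member has a barrier of 7.4 kcal/mol and the chloro member one of 9.5 kcal/mol; between the two lies a gap of 2.1 kcal/mol, the methyl member being the lower.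

For the methyl member the barrier in free energy is 22.9 kcal/mol, for the chloro member it is 25.2 kcal/mol; the methyl member's is the lower by 2.3 kcal/mol.

With the change of the kind of energy the methyl member's barrier moves by +15.5 kcal/mol and the chloro member's by +15.7 kcal/mol; with its sign, as the chloro member's barrier less the methyl member's, the gap reads +2.1 kcal/mol and then +2.3 kcal/mol: a move of 0.2 kcal/mol.

Across 509 counted pairs of 516 reactions in this class, 15.2 kcal/mol is the median size of a barrier's move and 0.4 kcal/mol that of a gap's; eight of ten gaps move by 0.7 kcal/mol or less; the order that is called in electronic energy, in 357 pairs, stands in free energy in 325, is turned round in none and is too close to call in 32; this pair is among those counted.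

If a further pair of this class is in question, what the gap is in electronic energy serves as the estimate in free energy, and 0.7 kcal/mol is what eight of ten keep within; against a gap's 0.4 kcal/mol, a barrier's own median move is 15.2 kcal/mol: twice as much or more; the 0.7 kcal/mol comes from the spread of the gaps' moves and holds nothing of the error of the harmonic treatment.

With 0.2 kcal/mol, the move of this pair's gap lies within the 0.7 kcal/mol that eight of ten keep; and the order stands: the lower barrier is the methyl member's in electronic energy and in free energy.

How often such an estimate holds was counted on some computed cases of the class; for further cases it may hold less often.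

The members are compared by their exo transition states, and the endo ones are left out.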